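Start with the drawing: `COc1cccc([CH2:6][CH2:1][Se@:4](C)=[O:5])c1>>COc1cccc([CH:6]=[CH2:1])c1.C[Se:4][OH:5]`. On the left, a benzene ring of six carbons carries a methoxy group and a short chain, with one ring carbon between them. The chain begins at C6, the carbon attached to the ring, which holds H6. Next along is C1, a methylene end bonded to selenium, Se4. That selenium carries a methyl group and O5, drawn double-bonded to it. Walking the chain gives C6, C1, Se4, O5, which places H6 at one end and O5 at the other.

Comparing the two sides tells me what has to change. H6-C6 breaks and H6-O5 forms. C1-Se4 breaks as well. C6-C1 rises to a double bond, and Se4-O5 drops to a single bond. What comes off is the alkene `[CH2:1]=[CH:6]c1cccc(OC)c1` and the selenium fragment `C[Se:4][OH:5]`, in which the methyl group, Se4 and O5 stay joined and the former H6 is now bonded to O5. As drawn, from left to right, this step is a selenoxide syn elimination.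

For anyone planning to use this step, the drawing leaves several things open. How high is the climb to the saddle point? If the same structures go to other levels of theory, what figure does each give? What does a continuum solvent do to that figure? And where does the step end, counted against its start?

A barrier only means something once its terms are stated. The setting, unless another is named: electronic energy, ωB97M-V/def2-TZVP//B3LYP-D3(BJ)/def2-SVP, the gas phase, with a barrier measured from the reactant at its lowest located minimum. The climb comes out as a 26.4 kcal/mol barrier at ωB97M-V/def2-TZVP//B3LYP-D3(BJ)/def2-SVP in the gas phase, in electronic energy, above the reactant at its lowest located minimum.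

Now hold the structures still and change the method. One set of structures, the saddle point and the minima on both sides as optimised at B3LYP-D3(BJ)/def2-SVP, gives a barrier in electronic energy above the reactant at its lowest located minimum in the gas phase of 20.3 kcal/mol at B3LYP-D3(BJ)/def2-SVP, 25.4 kcal/mol at M06-2X/def2-TZVP, 21.0 kcal/mol at PBE0-D3(BJ)/def2-SVP, 26.7 kcal/mol at ωB97X-D/def2-TZVP and 26.4 kcal/mol at ωB97M-V/def2-TZVP. Each of these can be held against the level that produced the geometries. Taking them in turn, set against B3LYP-D3(BJ)/def2-SVP, M06-2X/def2-TZVP//B3LYP-D3(BJ)/def2-SVP raises the barrier, counted from the reactant at its lowest located minimum, by 5.1 kcal/mol; both barriers are in electronic energy in the gas phase. Next, set against B3LYP-D3(BJ)/def2-SVP, PBE0-D3(BJ)/def2-SVP//B3LYP-D3(BJ)/def2-SVP moves the barrier, counted from the reactant at its lowest located minimum, by 0.7 kcal/mol: the two values count as about the same; both barriers are in electronic energy in the gas phase. Then, set against B3LYP-D3(BJ)/def2-SVP, ωB97X-D/def2-TZVP//B3LYP-D3(BJ)/def2-SVP raises the barrier, counted from the reactant at its lowest located minimum, by 6.4 kcal/mol; both barriers are in electronic energy in the gas phase.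

The surroundings come last, with two solvents, each treated by two continuum models. Going from the gas phase to a conductor-like polarizable continuum model of acetonitrile at B3LYP-D3(BJ)/def2-SVP, in electronic energy, moves the barrier, counted from the reactant at its lowest located minimum, by 0.6 kcal/mol: the two values count as about the same. With the second model, going from the gas phase to the SMD (solvation model based on density) continuum model of acetonitrile at B3LYP-D3(BJ)/def2-SVP, in electronic energy, moves the barrier, counted from the reactant at its lowest located minimum, by 0.1 kcal/mol: the two values count as about the same. The other solvent goes through the same pair. Going from the gas phase to a conductor-like polarizable continuum model of toluene at B3LYP-D3(BJ)/def2-SVP, in electronic energy, moves the barrier, counted from the reactant at its lowest located minimum, by 0.4 kcal/mol: the two values count as about the same. With its second model, going from the gas phase to the SMD (solvation model based on density) continuum model of toluene at B3LYP-D3(BJ)/def2-SVP, in electronic energy, moves the barrier, counted from the reactant at its lowest located minimum, by 0.2 kcal/mol: the two values count as about the same.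

That leaves the far end of the path, with the alkene and the selenium fragment formed. The step has a reaction energy of -3.6 kcal/mol at ωB97M-V/def2-TZVP//B3LYP-D3(BJ)/def2-SVP in the gas phase, in electronic energy, between the minima at the two ends of the path. The step also has a reaction energy of -6.6 kcal/mol at B3LYP-D3(BJ)/def2-SVP in the gas phase, in electronic energy, between the minima at the two ends of the path.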